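Question: for the closure of `C/C=C(\C)C(C)=C=O` to `C[C@H]1[C@]2(C)C(=O)[C@]12C`, how high is the barrier, how long are the two new bonds at the saddle point, and where on the path does that saddle point lie?

On seeing the structures, the forecaster thought of an open chain closing onto its own double bond to give two small rings that share one edge. The drawn reaction is `C[C:9](=[C:3]=O)/[C:5](C)=[CH:6]/C>>C[C@@:9]12[C:3](=O)[C@:5]1(C)[C@H:6]2C`. C3 carries the oxygen and is joined to C9, C9 is joined to C5, and C5 is joined to C6. C9, C5 and C6 each bear a methyl group. Two bonds are new in the product: C9-C6 forms and C5-C3 forms. The four reacting atoms C3, C9, C5 and C6 make up the ring of the transition state.

The forecaster reasoned that the open reactant would be held down in energy by the conjugation of its double bonds. It reasoned that the product, with a carbonyl group inside a small ring, should lie well above the reactant. The forecaster assumed that the reverse opening would be easy, so that the forward barrier should be the energy climb plus a small reverse barrier. The forecaster thought that the methyl groups would push the barrier both ways and should change it only slightly on balance. On the bonds, the forecaster held that C3 would be the site open to attack and that C5 would be the attacking carbon. It therefore expected C5-C3 to be the tighter contact at the saddle point and C9-C6 to be the wider one. From the expected energy climb the forecaster inferred that the transition state should look like the product.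

Now the calculation, geometry before energy. It finds one saddle point with a single imaginary frequency of 511i cm-1, and the path has a single stage. At that point the calculation gives C9-C6 at 2.14 Å and C5-C3 at 1.65 Å at the transition state. For scale, the closed rings show a C9-C6 distance of 1.50 Å at the product end of the path and a C5-C3 distance of 1.45 Å.

How far have the bonds changed at the saddle point? A convention is needed here: the bond orders are of Wiberg's kind, in the IAO basis and the charges are IAO charges, at B3LYP-D3(BJ)/def2-SVP. The calculation gives C9-C6 with a bond order of 0.38 at the transition state and C5-C3 with a bond order of 0.66. As a share of the whole change, C9-C6 has covered 39% of the way to its product bond order, and C5-C3 has covered 63% of the way to its product bond order. By this measure, at the transition state, C5-C3 is further along than C9-C6. Over both bonds, the two forming bonds have made 51% of their change in bond order on average at the transition state. The bonds already present in the chain are also altered: the calculation gives C9-C3 with a bond order of 1.43, C9-C5 with a bond order of 0.72 and C5-C6 with a bond order of 1.36. The motion across the saddle point can be divided between the new bonds as well: of the stretching of the two forming bonds in the imaginary mode, C5-C3 makes up 62%.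

The charges speak to the roles that the forecaster gave C3 and C5. In the open chain the calculation puts 0.41 e on C3 at the reactant end of the path and 0.02 e on C5. At the saddle point it puts 0.34 e on C3 at the transition state and 0.00 e on C5.

The energies come next, and their convention is this: the level is M06-2X/def2-TZVP//B3LYP-D3(BJ)/def2-SVP in the gas phase and the energies are given in electronic energy, unless something else is named; a barrier is counted from the minimum at the reactant end of the path. The calculation gives a reaction energy of 16.5 kcal/mol in electronic energy between the minima at the two ends of the path at M06-2X/def2-TZVP//B3LYP-D3(BJ)/def2-SVP in the gas phase. For the height of the saddle point, on this one geometry the barrier in electronic energy above the minimum at the reactant end of the path in the gas phase comes to 58.4 kcal/mol at B3LYP-D3(BJ)/def2-SVP, 59.0 kcal/mol at ωB97M-V/def2-TZVP and 58.2 kcal/mol at M06-2X/def2-TZVP. At this last level, the reverse barrier, counted from the product end of the path, is higher than the small one that the forecaster assumed.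

The verdicts can now be taken item by item. On the height: the blind forecast of 42.0 kcal/mol for the barrier in electronic energy above the minimum at the reactant end of the path at M06-2X/def2-TZVP//B3LYP-D3(BJ)/def2-SVP in the gas phase came out 16.2 kcal/mol too low. On the place of the saddle point along the path: the blind forecast that the transition state would be late does not hold: the saddle point is central. On the contact between the two methyl-bearing ends: the blind forecast of 2.15 Å for C9-C6 at the transition state came out 0.01 Å too long, which counts as a hit. On the contact to the carbonyl carbon: the forecast of 1.95 Å for C5-C3 came out 0.30 Å too long.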